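On the azide `N#CC[N:9]=[N+:5]=[N-:8]` the reacting chain has three nitrogens: N9 carries the cyanomethyl group, N5 stands in the middle, and N8 is the terminal atom with no substituent. In the alkene `CC(C)O[CH:4]=[C:3](C)C` the double bond joins C4, which carries the isopropoxy oxygen and one hydrogen, to C3, which carries two methyl groups. Either end of the azide can meet either end of the double bond, and this gives a fork with two pairings. On the methyl-bearing carbon at substituted nitrogen path, `N#CC[N:9]=[N+:5]=[N-:8].CC(C)O[CH:4]=[C:3](C)C>>CC(C)O[C@H:4]1[N:8]=[N:5][N:9](CC#N)[C:3]1(C)C`, N9-C3 and N8-C4 form. On the methyl-bearing carbon at terminal nitrogen path, `N#CC[N:9]=[N+:5]=[N-:8].CC(C)O[CH:4]=[C:3](C)C>>CC(C)O[C@H:4]1[N:9](CC#N)[N:5]=[N:8][C:3]1(C)C`, N9-C4 and N8-C3 form. Each product is a five-membered ring of three nitrogens and two carbons. In each, C3-C4 drops to a single bond and N9-N5 drops to a single bond, while N9 stays attached to the cyanomethyl group. The two products differ in which carbon stands next to N9: C3 with its two methyl groups, or C4 with its isopropoxy group.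

From the structures one would expect the oxygen on C4 to push density onto C3, which would make C3 the nucleophilic end of the alkene. The forecaster reasoned that N8 would be the electrophilic terminus of the azide. It reasoned that the cyano group would sharpen this polarity. The electronically matched pairing should then join C3 to N8 and C4 to N9. The forecaster argued that joining C3 to N9 would set the two most heavily substituted centres side by side, and it thought that this would reinforce the electronic preference. The forecaster expected that the methyl-bearing carbon at terminal nitrogen path would have the lower barrier, and it judged that the gap would be a clear one.

Here the level is ωB97M-V/def2-TZVP//B3LYP-D3(BJ)/def2-SVP in the gas phase, energies are told in electronic energy and a barrier is measured from the separated molecules, save where something else is named. The blind forecast that the methyl-bearing carbon at terminal nitrogen path would have the lower barrier holds: the barrier in electronic energy above the separated molecules at ωB97M-V/def2-TZVP//B3LYP-D3(BJ)/def2-SVP in the gas phase on the methyl-bearing carbon at terminal nitrogen path, 14.8 kcal/mol, is lower than that on the methyl-bearing carbon at substituted nitrogen path, 20.4 kcal/mol. On the size of the separation between the paths, the blind forecast of 4.0 kcal/mol for the gap by which the methyl-bearing carbon at terminal nitrogen path would lie below the other, both barriers taken in electronic energy above the separated molecules at ωB97M-V/def2-TZVP//B3LYP-D3(BJ)/def2-SVP in the gas phase, came out 1.6 kcal/mol too small, which counts as a hit.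

Each path passes through a transition state in which the reacting atoms form a ring of five atoms. The pairing that joins C3 to N9 shows lengths of 2.21 Å for N9-C3 and 2.16 Å for N8-C4 at the transition state of the methyl-bearing carbon at substituted nitrogen path. The other pairing joins C3 to N8, and N9-C4 at the transition state of the methyl-bearing carbon at terminal nitrogen path, 2.38 Å, is longer than N8-C3, 1.99 Å.

In the calculation, the methyl-bearing carbon at terminal nitrogen path is favoured over the methyl-bearing carbon at substituted nitrogen path, of the paths computed, and the barrier in electronic energy above the separated molecules at ωB97M-V/def2-TZVP//B3LYP-D3(BJ)/def2-SVP in the gas phase of the methyl-bearing carbon at terminal nitrogen path lies 5.6 kcal/mol below that of the methyl-bearing carbon at substituted nitrogen path.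

What sets the two transition states apart? The overall progress of the forming bonds is the natural place to begin. The bond orders are of Wiberg's kind, in the IAO basis, at B3LYP-D3(BJ)/def2-SVP. The mean share of their change in bond order that the two forming bonds have made at the transition state of the methyl-bearing carbon at substituted nitrogen path, 33%, and that at the transition state of the methyl-bearing carbon at terminal nitrogen path, 34%, are about the same. The balance between the two forming bonds is a separate question. The synchronicity at the transition state of the methyl-bearing carbon at terminal nitrogen path, 0.64, is smaller than that at the transition state of the methyl-bearing carbon at substituted nitrogen path, 0.90, and N8-C3 is further along than N9-C4 at the transition state of the methyl-bearing carbon at terminal nitrogen path. As for the position on the reaction path, the transition state is early in both paths.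

Two further comparisons remain, and the first concerns the two ring products drawn at the fork. The reaction energy in electronic energy between the separate, relaxed molecules of the two sides at ωB97M-V/def2-TZVP//B3LYP-D3(BJ)/def2-SVP in the gas phase on the methyl-bearing carbon at terminal nitrogen path, -38.4 kcal/mol, is lower than that on the methyl-bearing carbon at substituted nitrogen path, -33.9 kcal/mol. A final pair of barriers comes from the method used for the geometries, where the barrier in electronic energy above the separated molecules at B3LYP-D3(BJ)/def2-SVP in the gas phase on the methyl-bearing carbon at terminal nitrogen path, 7.7 kcal/mol, is lower than that on the methyl-bearing carbon at substituted nitrogen path, 13.0 kcal/mol.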